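`[N-:4]=[N+:9]=[O:5].N#CCOC(=O)[CH:6]=[CH2:3]`

Reading the drawing as a bench chemist, start at the alkene: C6 carries the ester group and one hydrogen, while C3 at the other end is a methylene end with two hydrogens. On the other partner, N4 and O5 are the two terminal atoms, with N9 between them: `[N-:4]=[N+:9]=[O:5].N#CCOC(=O)[CH:6]=[CH2:3]>>N#CCOC(=O)[C@@H:6]1[O:5][N:9]=[N:4][CH2:3]1`. As drawn, from left to right, this step is a 1,3-dipolar cycloaddition of nitrous oxide to an alkene.

The left side holds two molecules. One is nitrous oxide, a chain of three atoms in which N4 bears a formal negative charge and N9 a formal positive charge. The other is cyanomethyl acrylate, an ester of acrylic acid whose alcohol part is a methylene group carrying a cyano group. The right side holds one molecule, a ring of five atoms that runs C6, O5, N9, N4, C3 and back to C6, with no formal charges. Its one double bond lies between the two nitrogens. Two bonds form: O5-C6 joins the oxygen end to the carbon with the ester group, and N4-C3 joins the nitrogen end to the methylene end. Neither of the old links is lost outright: O5-N9 drops to a single bond, and C6-C3 drops to a single bond. In the product C6 bears four different groups, the ester group, a hydrogen, O5 and C3, and the drawing gives it one configuration.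

The energies are electronic, in the gas phase; only the level of the energy changes: the geometries are those of B3LYP-D3(BJ)/def2-SVP; by reaction energy is meant the difference between the separate, relaxed molecules of the two sides. For this step the calculation gives a reaction energy of -2.8 kcal/mol at B3LYP-D3(BJ)/def2-SVP and of 0.5 kcal/mol at B3LYP-D3(BJ)/def2-TZVP: a shift of +3.3 kcal/mol; the reaction energy's sign turns between the two levels. In this class, with 152 steps counted, the same change of level shifts the reaction energy by +4.0 kcal/mol in the median, by +3.4 kcal/mol to +4.7 kcal/mol in eight of ten; among those counted, this step lies under that span. On a further step of the class, the estimate of the reaction energy at B3LYP-D3(BJ)/def2-TZVP is the value at B3LYP-D3(BJ)/def2-SVP plus 4.0 kcal/mol, usually to within 0.7 kcal/mol, that span's farthest reach from its median; the margin tells how well the one level can stand in for the other in this class, not how accurate either is. This step by the rule: -2.8 kcal/mol plus 4.0 kcal/mol comes to 1.2 kcal/mol, where B3LYP-D3(BJ)/def2-TZVP gives 0.5 kcal/mol; the difference, 0.7 kcal/mol, is inside the margin; since the margin is the span's longer side, a step beyond the end nearer the median can still lie inside it.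

How often such an estimate holds was counted on some computed cases of the class; for further cases it may hold less often.

On the same geometries the more reliable ωB97M-V/def2-TZVP gives this step a reaction energy of -7.5 kcal/mol. In electronic energy the step is therefore downhill, not uphill.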